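`C[C:1]1=[C:4](c2ccccn2)[CH2:3]O[CH2:6]1>>C[c:1]1[c:4](-c2ccccn2)[cH:3]o[cH:6]1.[H][H]`

`CC(C)(C)[C:4]1=[C:1](C)[CH2:6]O[CH2:3]1>>CC(C)(C)[c:4]1[c:1](C)[cH:6]o[cH:3]1.[H][H]`

Each of the two reactions drawn here, read from left to right, is a loss of dihydrogen from a five-membered ring (a 1,4-elimination across the ring).

One thing differs between the two structures: the group on C4. In the 2-pyridyl member it is a pyridine ring, joined through the carbon next to its nitrogen; in the tert-butyl member it is a tert-butyl group. The rest is shared. Each starting molecule is a dihydrofuran, a five-membered ring of C1, C4, C3, the oxygen and C6, with a double bond between C1 and C4, a methyl group on C1, and two hydrogens each on C3 and C6. Note for later: C3 and C6 are the two carbons bonded to the oxygen.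

As drawn, for both members: H3-C3 breaks, C6-H6 breaks, and H3-H6 forms. In the ring, C4-C1 drops to a single bond, and C3-C4 and C1-C6 each rise to a double bond.

Where the changed group sits: C4 carries no reacting hydrogen, but it is directly next to C3, one of the two carbons that gives one up. C1 stands between C4 and C6.

The products are dihydrogen and a furan that keeps the methyl group on C1 and the varied group on C4.

Electronic energy and the gas phase apply to every barrier here; the geometries come from B3LYP-D3(BJ)/def2-SVP for both levels; a barrier means, for both members, the height above the reactant at its lowest located minimum; a gap is called only where it is larger than 1.0 kcal/mol.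

At M06-2X/def2-TZVP the calculation gives 56.0 kcal/mol for the 2-pyridyl member and 54.6 kcal/mol for the tert-butyl member: the two lie 1.4 kcal/mol apart, and the tert-butyl member has the lower barrier.

For the 2-pyridyl member the barrier at ωB97M-V/def2-TZVP is 54.3 kcal/mol, for the tert-butyl member it is 52.9 kcal/mol; the gap is 1.4 kcal/mol, and the lower barrier is the tert-butyl member's.

The 2-pyridyl member's barrier moves by -1.7 kcal/mol from M06-2X/def2-TZVP to ωB97M-V/def2-TZVP, the tert-butyl member's by -1.7 kcal/mol; the gap, the tert-butyl member's barrier less the 2-pyridyl member's, stays at -1.4 kcal/mol: unchanged to the tenth.

For the 213 pairs counted in this class, which 178 reactions make up, a barrier's move has a median size of 1.1 kcal/mol, a gap's move one of 0.1 kcal/mol, and eight of ten gaps move by no more than 0.2 kcal/mol; where the gap is called at M06-2X/def2-TZVP, in 75 pairs, the order holds at ωB97M-V/def2-TZVP in 65, turns in none and is too close to call in 10; this pair is among those counted.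

With a further pair of the class in view, the gap at ωB97M-V/def2-TZVP is usually found within 0.2 kcal/mol of the gap at M06-2X/def2-TZVP; against a gap's 0.1 kcal/mol, a barrier's own median move is 1.1 kcal/mol: twice as much or more; what is counted is what the change of level does to a pair's gap, not the error of either level.

The gap of this pair moves by 0.0 kcal/mol, which lies within the 0.2 kcal/mol that covers eight cases of ten; the tert-butyl member has the lower barrier at M06-2X/def2-TZVP and at ωB97M-V/def2-TZVP alike: the order holds.

How often such an estimate holds was counted on some computed cases of the class; for further cases it may hold less often.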